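Two bonds are your business in `C[C:9](=[O:7])[C@H:1](C(F)F)[SiH:5](C)C>>C/[C:9]([O:7][SiH:5](C)C)=[CH:1]\C(F)F`: Si5-C1 and Si5-O7. Which one goes and which one comes? Si5-C1 breaks, and Si5-O7 forms.

As drawn, from left to right, this step is a 1,3-shift of a silyl group from carbon to oxygen.

Now take the left-hand structure, `C[C:9](=[O:7])[C@H:1](C(F)F)[SiH:5](C)C`, and read it atom by atom. What is this molecule? It is a ketone: C9 is the carbonyl carbon, double-bonded to O7, and it carries a methyl group and C1. And what sits on C1? Besides C9 you find a hydrogen, a difluoromethyl group and the silyl group. The silicon of that group, Si5, carries a hydrogen and two methyl groups. That gives C1 four different substituents, and the drawing shows it as a stereocentre with a defined configuration.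

Turn to the right-hand structure, `C/[C:9](=[CH:1]\C(F)F)[O:7][SiH:5](C)C`. What has become of these atoms? You now have a silyl enol ether: Si5 sits on O7, O7 sits on C9, and C9 is joined to C1 by a double bond. So C1-C9 rises to a double bond, and C9-O7 drops to a single bond. C1 has become an alkene carbon, and its stereocentre is gone from the drawing.

How many atoms carry the changes in bonding? Four: Si5, C1, C9 and O7. Follow the chain C1, C9, O7 with your finger. Si5 leaves one end of that chain and arrives at the other end, while the chain itself stays connected throughout.

What stands at the reacting atoms while this happens? The difluoromethyl group sits directly on C1, the carbon that gives up silicon, and its two fluorine atoms are one carbon away from C1. The methyl group sits on C9, the central atom of the chain. Si5 brings its own hydrogen and its two methyl groups along. The methyl group on C9, the difluoromethyl group on C1 and the hydrogen on C1 all stay on the atoms that carried them in the reactant.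

Counted from the minimum at the reactant end of the path, the energies are electronic, at B3LYP-D3(BJ)/def2-SVP in the gas phase; how far a bond has come is measured by the share made of its change in Wiberg bond order from end to end of the path. The barrier comes to 29.5 kcal/mol, the reaction energy to -7.0 kcal/mol. The saddle point has Si5-O7 at 1.97 Å (bond order 0.43) and Si5-C1 at 2.28 Å (bond order 0.37). There the two forming and breaking bonds have come 55% of their way on the mean; in its class, 171 steps computed alike, the median is 54% and eight of ten lie between 52% and 55%: this step lies at the upper edge of that span, within a point of its end. Cut in two at their median reaction energy, -7.8 kcal/mol, these steps part so: the more downhill half has its saddle points at a median of 53%, the other half at 55%: in this class the bonds have come less far at the saddle points of the more downhill steps; this step is of the less downhill half. Its class beside two others computed alike, in the order of their median reaction energies; each gives that median and the median of how far the bonds have come at the saddle points: a 1,5-electrocyclisation of a C-vinyl nitrile ylide, 73 steps: -42.9 kcal/mol, 25%; a six-electron ring closure of a dienylketene to a cyclohexa-2,4-dienone, 176 steps: -29.4 kcal/mol, 26%; this step's class, 171 steps: -7.8 kcal/mol, 54%. On a next step of this step's class allow for 2 points to either side of the class's median: eight of ten or more of its steps lie within that; less far the more downhill that next step is.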